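`C[C:7]#[N+:6][CH2-:5].CC(C)N(C)[C:4]#[N:3]`

Question: which atoms join in this step, and how does the step stand in its class?

Answer: a methyl group sits on C7, two hydrogens sit on C5, and C4 carries a nitrogen that bears one methyl group and one isopropyl group. The step as drawn is `C[C:7]#[N+:6][CH2-:5].CC(C)N(C)[C:4]#[N:3]>>CC(C)N(C)[C:4]1=[N:3][CH2:5][N:6]=[C:7]1C`. As drawn, from left to right, this step is a 1,3-dipolar cycloaddition of a nitrile ylide to a nitrile.

The ylide `C[C:7]#[N+:6][CH2-:5]` has C7, N6 and C5 in a row, with a triple bond between C7 and N6, a formal positive charge on N6 and a formal negative charge on C5. The nitrile `CC(C)N(C)[C:4]#[N:3]` has its triple bond between C4 and N3. The product `C[C:7]1=[N:6][CH2:5][N:3]=[C:4]1N(C)C(C)C` is a neutral five-membered ring with two nitrogens in it. Two bonds form: C7-C4 joins the carbon of the ylide to the carbon of the nitrile, and C5-N3 joins the methylene end of the ylide to the nitrogen of the nitrile. No bond breaks as drawn. C4-N3 is drawn triple in the nitrile and double in the ring, and the link between C7 and N6 is drawn triple in the ylide and double in the ring. In the ring, C5 is a methylene group between N3 and N6, and neither C5 nor N6 has a formal charge.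

One set of geometries, optimised at B3LYP-D3(BJ)/def2-SVP, serves both levels; reaction energies are differences between the separate, relaxed molecules of the two sides; the energies are electronic, in the gas phase. This step's reaction energy is -67.1 kcal/mol at B3LYP-D3(BJ)/def2-SVP and -61.2 kcal/mol at B3LYP-D3(BJ)/def2-TZVP: the reaction energy shifts by +5.9 kcal/mol. In this class, with 39 steps counted, the same change of level shifts the reaction energy by +6.0 kcal/mol in the median, by +5.2 kcal/mol to +6.6 kcal/mol in eight of ten; among those counted, this step lies inside that span. As to a further step of the class, the class's rule gives its reaction energy at B3LYP-D3(BJ)/def2-TZVP as the one at B3LYP-D3(BJ)/def2-SVP plus 6.0 kcal/mol, usually to within 0.8 kcal/mol, that span's farthest reach from its median; the margin tells how well the one level can stand in for the other in this class, not how accurate either is. On this step: -67.1 kcal/mol plus 6.0 kcal/mol gives -61.1 kcal/mol; at B3LYP-D3(BJ)/def2-TZVP the calculation gives -61.2 kcal/mol, 0.1 kcal/mol away, inside the margin.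

How often such an estimate holds was counted on some computed cases of the class; for further cases it may hold less often.

On the same geometries the more reliable ωB97M-V/def2-TZVP gives this step a reaction energy of -70.8 kcal/mol.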